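`[CH:7]1=[CH:5][CH2:1][N:4]=[N:6][CH2:9]1>>[CH:7]([CH:5]=[CH2:1])=[CH2:9].[N:4]#[N:6]`

`c1cncc([C:5]2=[CH:7][CH2:9][N:6]=[N:4][CH2:1]2)c1>>c1cncc([C:5]([CH:7]=[CH2:9])=[CH2:1])c1.[N:4]#[N:6]`

One class holds both reactions shown: taken from left to right as drawn, either one is a retro-Diels-Alder loss of dinitrogen from a 3,6-dihydropyridazine to a diene.

One thing separates the two drawings: C5 carries a hydrogen in the hydrogen member and a 3-pyridyl group in the 3-pyridyl member, joined there through a ring carbon. The left-hand side of each reaction is one molecule, a six-membered ring that runs C1, N4, N6, C9, C7, C5 and back to C1, with double bonds between N4 and N6 and between C5 and C7. The right-hand side of each is two molecules: an open-chain diene and dinitrogen. C1-N4 and C9-N6 break, and the ring is open. The right-hand side has double bonds at C1-C5 and C7-C9 and a triple bond at N6-N4, none of which stand on the left-hand side. C5-C7 drops to a single bond. The changed group sits on an atom whose bonds change: C5 is part of both C1-C5 and C5-C7. On the left-hand side, C5 is also next to C1, whose bond to N4 breaks. On the right-hand side, the group stands on the inner diene carbon C5, which links the C1 end to the C7-C9 double bond.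

Lower means further towards the negative; at 1.0 kcal/mol or less apart, two reaction energies are too close to call; neither the kind of energy nor the level changes: each number is an electronic reaction energy at B3LYP-D3(BJ)/def2-SVP; the structures of reactants and products were optimised once, in the gas phase, and both media use them; either member's reaction energy is a difference between the separate, relaxed molecules of the two sides: right-hand side less left-hand side.

In the gas phase the reaction energy of the hydrogen member is -32.3 kcal/mol and that of the 3-pyridyl member -29.8 kcal/mol; the hydrogen member's reaction energy is the lower of the two, by 2.5 kcal/mol.

For the reaction energy in a conductor-like polarizable continuum model of toluene the calculation returns -30.4 kcal/mol for the hydrogen member and -27.6 kcal/mol for the 3-pyridyl member; the two differ by 2.8 kcal/mol, with the hydrogen member the lower.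

On paper, the 3-pyridyl member's reaction forwards and the hydrogen member's backwards add up to an exchange, whose energy is the 3-pyridyl member's reaction energy less the hydrogen member's.

From the gas phase to the conductor-like model of toluene, +1.9 kcal/mol is the shift of the hydrogen member's reaction energy and +2.2 kcal/mol that of the 3-pyridyl member's; the difference reads +2.5 kcal/mol in the gas phase and +2.8 kcal/mol in the conductor-like model of toluene and so changes by 0.3 kcal/mol.

In this class, where 315 pairs of 253 reactions are counted, 0.2 kcal/mol is the median size of a difference's change, 1.7 kcal/mol that of a reaction energy's shift; in eight pairs out of ten the change is 0.4 kcal/mol or less; for the 240 pairs that can be ranked in the gas phase, the ranking in the conductor-like model of toluene is the same in 233, reversed in none and too close to call in 7; this pair is part of that count.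

On a further pair from this class, the difference in the conductor-like model of toluene can be put equal to the one in the gas phase, a rule that is off by 0.4 kcal/mol or less eight times out of ten; the ranking is kept in 233 of 240 ranked pairs; single reaction energies are shifted at least twice as much, 1.7 kcal/mol against 0.2 kcal/mol in the median; the 0.4 kcal/mol reflects how the differences scatter, not how accurate the continuum model is.

The rule, applied to this pair, misses by 0.3 kcal/mol, within the 0.4 kcal/mol allowed; the ranking is the same both times: the hydrogen member lies lower in the gas phase and in the conductor-like model of toluene.

How often such an estimate holds was counted on some computed cases of the class; for further cases it may hold less often.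

The gas-phase reaction energies are better taken from ωB97M-V/def2-TZVP, which on the same geometries gives -37.0 kcal/mol for the hydrogen member and -35.6 kcal/mol for the 3-pyridyl member.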